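The cyclopropyl member: `C1CC1/[C:5](=[CH:7]/[CH:2]=[CH2:3])[CH:8]=[CH2:6]>>C1CC1[C:5]1=[CH:8][CH2:6][CH2:3][CH:2]=[CH:7]1`

The 3-cyanophenyl member: `N#Cc1cccc(/[C:5](=[CH:7]/[CH:2]=[CH2:3])[CH:8]=[CH2:6])c1>>N#Cc1cccc([C:5]2=[CH:8][CH2:6][CH2:3][CH:2]=[CH:7]2)c1`

The two reactions shown share their class: either one, taken from left to right as drawn, is a 6 pi electrocyclic ring closure.

Common to the cyclopropyl member and the 3-cyanophenyl member: one six-carbon backbone, with its atoms in the order C3, C2, C7, C5, C8, C6. On the left-hand side of each reaction this backbone is an open triene, and C3 and C6 are its two methylene ends. The right-hand side of each is a carbocycle of six ring atoms with two ring double bonds. Here is the bookkeeping, told once for both. One new bond forms, C3-C6, joining the two ends, so the chain closes to a ring. C2-C7 and C5-C8 each rise to a double bond. C3-C2, C7-C5 and C8-C6 each drop to a single bond. No bond breaks outright.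

The one changed group sits on C5, on both sides of the arrow: a cyclopropyl ring in the cyclopropyl member, and in the 3-cyanophenyl member a phenyl ring with its cyano group meta to C5. So the group stands on an atom whose bonds change, through C7-C5 and C5-C8. Neither end of the new bond carries it: C6 lies two bonds from C5 through C8, and C3 lies three bonds from C5 through C7 and C2.

For both members the reaction energy is taken between the reactant and the product, each at its lowest located minimum, right-hand side less left-hand side; lower means more negative or less positive, and a lower member is named only where the two differ by more than 1.0 kcal/mol; the four numbers rest on the structures optimised in the gas phase; the level B3LYP-D3(BJ)/def2-SVP and electronic energy are common to the four reaction energies.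

In the gas phase the cyclopropyl member shows a reaction energy of -17.2 kcal/mol, the 3-cyanophenyl member one of -18.8 kcal/mol: a difference of 1.6 kcal/mol, and the 3-cyanophenyl member lies lower.

The cyclopropyl member's reaction energy in a conductor-like polarizable continuum model of toluene amounts to -16.8 kcal/mol, the 3-cyanophenyl member's to -18.5 kcal/mol, so that the 3-cyanophenyl member lies 1.7 kcal/mol lower.

Subtracting the cyclopropyl member's reaction energy from the 3-cyanophenyl member's gives the energy of a formal exchange: the 3-cyanophenyl member's reaction forwards, the cyclopropyl member's backwards.

On going from the gas phase to the conductor-like model of toluene the reaction energy of the cyclopropyl member shifts by +0.4 kcal/mol, the one of the 3-cyanophenyl member by +0.3 kcal/mol; the difference between the two changes by 0.1 kcal/mol, from -1.6 kcal/mol to -1.7 kcal/mol.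

For 108 pairs from 88 reactions of the class, this change of medium shifts a reaction energy by 0.2 kcal/mol and the difference within a pair by 0.1 kcal/mol, median sizes; in eight pairs out of ten the difference changes by at most 0.3 kcal/mol; 81 pairs can be ranked in the gas phase, and in the conductor-like model of toluene the ranking is unchanged in 77, reversed in none and lost, as too close, in 4; this pair was itself counted.

For a pair of the class that was not counted, the difference in the gas phase is kept as the estimate in the conductor-like model of toluene, with 0.3 kcal/mol either way covering eight cases out of ten; the lower member stays the lower in 77 of 81 pairs that can be ranked; for a single reaction energy the median shift is 0.2 kcal/mol, two times the difference's 0.1 kcal/mol or more; the 0.3 kcal/mol reflects how the differences scatter, not how accurate the continuum model is.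

Held against that rule, this pair's difference changes by 0.1 kcal/mol, within the rule's 0.3 kcal/mol; in the gas phase as in the conductor-like model of toluene, the lower reaction energy belongs to the 3-cyanophenyl member.

How often such an estimate holds was counted on some computed cases of the class; for further cases it may hold less often.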